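One group separates the two reactions. The benzyl member starts from the aldehyde `[O:3]=[CH:4]CCc1ccccc1`, the 4-cyanophenyl member from the aldehyde `N#Cc1ccc(C[CH:4]=[O:3])cc1`, and the diene `C=CC(=C)Br` is common to both. In each aldehyde the carbonyl carbon C4 bears a methylene group, and on that methylene stands the benzyl group in the one case and the 4-cyanophenyl group in the other.

Where does this lie relative to the reacting atoms? The step, drawn for the benzyl member, is `Br[C:8]([CH:1]=[CH2:6])=[CH2:5].c1ccc(CC[CH:4]=[O:3])cc1>>Br[C:8]1=[CH:1][CH2:6][C@@H:4](CCc2ccccc2)[O:3][CH2:5]1`. C6-C4 forms and C5-O3 forms, which closes a ring of six atoms, with the bromine on C8. C1-C8 rises to a double bond, while C1-C6, C5-C8 and C4-O3 each drop to a single bond. C4 thus takes on a new bond, and the changed group stands one carbon away from it, on the methylene attached to C4.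

What does a change at that distance do to the barrier? Unless something else is named, barriers are counted from the separated molecules and given in electronic energy, in the gas phase, at ωB97M-V/def2-TZVP//B3LYP-D3(BJ)/def2-SVP. In the calculation, from the benzyl member to the 4-cyanophenyl member the barrier in electronic energy above the separated molecules at ωB97M-V/def2-TZVP//B3LYP-D3(BJ)/def2-SVP in the gas phase goes down by 4.2 kcal/mol, from 28.2 kcal/mol to 24.0 kcal/mol.

Where does the difference show at the transition state? C4 is the reacting atom next to the carbon that bears the changed group. The question goes to C6-C4 now: how long is this bond in each member? C6-C4 at the transition state of the benzyl member, 2.08 Å, is longer than that bond at the transition state of the 4-cyanophenyl member, 2.04 Å.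

The aldehyde's other reacting atom is O3, joined to C5 in the new carbon-oxygen bond. How long is C5-O3 in each member? C5-O3 at the transition state of the 4-cyanophenyl member, 2.04 Å, is longer than that bond at the transition state of the benzyl member, 1.97 Å.

Next come bond orders. The bond orders are of Wiberg's kind, in the IAO basis, at B3LYP-D3(BJ)/def2-SVP. How much of its change has each new bond made by the transition state, in the one member and the other? The two members are about the same in the share of its change in bond order that C6-C4 has made and the share of its change in bond order that C5-O3 has made, all at the transition state. And where on the path does the saddle point stand? The transition state is central in both members.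

Where does the step end, once the ring is closed? The reaction energy in electronic energy between the separate, relaxed molecules of the two sides at ωB97M-V/def2-TZVP//B3LYP-D3(BJ)/def2-SVP in the gas phase for the benzyl member, -29.7 kcal/mol, and that for the 4-cyanophenyl member, -30.4 kcal/mol, are about the same.

A further pair of barrier figures remains. For the same two saddle points, the barrier in electronic energy above the separated molecules at B3LYP-D3(BJ)/def2-SVP in the gas phase for the benzyl member, 22.2 kcal/mol, is higher than that for the 4-cyanophenyl member, 17.0 kcal/mol.

And the C5-O3 distance at the transition state beside the barrier?

In this pair the lower barrier in electronic energy above the separated molecules at ωB97M-V/def2-TZVP//B3LYP-D3(BJ)/def2-SVP in the gas phase goes with the longer C5-O3 distance at the transition state.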